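Start with what has to happen in `COC(=O)C[C:9](=[O:7])[SiH3:1]>>COC(=O)C[C:9][O:7][SiH3:1]`: Si1-O7 forms, Si1-C9 breaks, and C9-O7 drops to a single bond.

As drawn, from left to right, this step is a 1,2-shift of silicon from carbon to oxygen in an acylsilane.

Look closely at the drawing. On the left, silicon is bonded to C9, and C9 carries O7 and the methylene group that leads to the ester group. On the right, silicon is bonded to O7, and C9 is left with two neighbours, O7 and that methylene group. The ester group is drawn alike on both sides.

A sceptic wants three things settled before accepting any figure called the barrier. How high is the saddle point? From which point is that height counted? And what becomes of the height when the same structures go to another level of theory?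

The height needs a convention: what follows is electronic energy at ωB97M-V/def2-TZVP on geometries from B3LYP-D3(BJ)/def2-SVP in the gas phase wherever nothing else is named, with each barrier counted from the reactant at its lowest located minimum. The passage from `COC(=O)CC(=O)[SiH3]` to `COC(=O)C[C]O[SiH3]` has to cross a barrier in electronic energy above the reactant at its lowest located minimum at ωB97M-V/def2-TZVP//B3LYP-D3(BJ)/def2-SVP in the gas phase that comes to 32.3 kcal/mol.

Now the starting point. The reactant at its lowest located minimum is one choice. The minimum at the reactant end of the path is a starting point of its own. Here the calculation finds a barrier in electronic energy above the minimum at the reactant end of the path at ωB97M-V/def2-TZVP//B3LYP-D3(BJ)/def2-SVP in the gas phase that comes to 30.0 kcal/mol.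

Then the level. What has to be known is what each method gives when the geometries stay untouched. Keeping the structures of the saddle point and of the minima on both sides as B3LYP-D3(BJ)/def2-SVP gave them, the barrier in electronic energy above the reactant at its lowest located minimum in the gas phase is 39.4 kcal/mol at B3LYP-D3(BJ)/def2-SVP, 32.4 kcal/mol at M06-2X/def2-TZVP, 39.2 kcal/mol at PBE0-D3(BJ)/def2-SVP, 38.9 kcal/mol at ωB97X-D/6-311+G(d,p) and 32.3 kcal/mol at ωB97M-V/def2-TZVP.

Each of these can be set against the level that supplied the geometries, one at a time. Going from B3LYP-D3(BJ)/def2-SVP to M06-2X/def2-TZVP//B3LYP-D3(BJ)/def2-SVP, in electronic energy in the gas phase, lowers the barrier, counted from the reactant at its lowest located minimum, by 7.0 kcal/mol. Next, going from B3LYP-D3(BJ)/def2-SVP to PBE0-D3(BJ)/def2-SVP//B3LYP-D3(BJ)/def2-SVP, in electronic energy in the gas phase, moves the barrier, counted from the reactant at its lowest located minimum, by 0.2 kcal/mol, which counts as about the same. Last, going from B3LYP-D3(BJ)/def2-SVP to ωB97X-D/6-311+G(d,p)//B3LYP-D3(BJ)/def2-SVP, in electronic energy in the gas phase, moves the barrier, counted from the reactant at its lowest located minimum, by 0.5 kcal/mol, which counts as about the same.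

Where does the path end?

The step has a reaction energy of 26.8 kcal/mol in electronic energy between the minima at the two ends of the path at ωB97M-V/def2-TZVP//B3LYP-D3(BJ)/def2-SVP in the gas phase.

The same step has a reaction energy of 33.6 kcal/mol in electronic energy between the minima at the two ends of the path at B3LYP-D3(BJ)/def2-SVP in the gas phase.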